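The reactant, `CC1(C)OC=C1C(F)(F)F`, is a four-membered ring of three carbon atoms and one oxygen atom, with one carbon-carbon double bond in the ring. With labels on the reacting atoms, the reaction as drawn is `C[C:6]1(C)[O:8][CH:5]=[C:1]1C(F)(F)F>>C[C:6](C)=[C:1](C(F)(F)F)[CH:5]=[O:8]`. C6 is the saturated ring carbon: it bears two methyl groups and is bonded to O8 and to C1. C1 bears the trifluoromethyl group and is doubly bonded to C5, which carries a hydrogen and is bonded to O8. As drawn, from left to right, this step is a four-electron ring opening of a 2H-oxete.

One bond is drawn as breaking, O8-C6, and no new pair of atoms becomes bonded, so the ring opens to a chain. The other drawn changes lie in bonds that already exist. C1-C6 rises to a double bond. O8-C5 rises to a double bond. C5-C1 drops to a single bond. In `C[C:6](C)=[C:1](C(F)(F)F)[CH:5]=[O:8]`, C5 is thus the carbon of an aldehyde group attached to C1, while C1 keeps the trifluoromethyl group and C6 keeps its two methyl groups. Reactant and product hold the same atoms, and one molecule goes over into one molecule.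

Along the path the bond to watch is O8-C6. In what comes, by bond order is meant the Wiberg bond order in the IAO basis, by charge the IAO charge. For the energies, here the level is B3LYP-D3(BJ)/def2-SVP in the gas phase, energies are told in electronic energy and a barrier is measured from the minimum at the reactant end of the path, save where something else is named. The path has a single stage.

What length and bond order does O8-C6 have on the way up to the transition state? At 26% of the stretch of the path in which the bonds change, the electronic energy at B3LYP-D3(BJ)/def2-SVP in the gas phase is 16.5 kcal/mol above the minimum at the reactant end of the path, with O8-C6 at 1.81 Å (bond order 0.69).

Where does the transition state lie? The transition state comes at 62% of the stretch of the path in which the bonds change. How high is it? The climb to it comes out as a barrier that comes to 23.0 kcal/mol above the minimum at the reactant end of the path, in electronic energy at B3LYP-D3(BJ)/def2-SVP in the gas phase. Beside it stands a barrier that comes to 26.6 kcal/mol above the minimum at the reactant end of the path, in electronic energy at ωB97M-V/def2-TZVP//B3LYP-D3(BJ)/def2-SVP in the gas phase.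

How far has the breaking bond gone at that saddle point? At the transition state the breaking bond stands at 59% of its change in bond order; under 40% counts as early and over 60% as late, so it is central; the per cent of the stretch measures something else, the place on the way. For the atoms O8 and C6 at the saddle point, at 62% of the stretch of the path in which the bonds change, the electronic energy at B3LYP-D3(BJ)/def2-SVP in the gas phase is 23.0 kcal/mol above the minimum at the reactant end of the path, with O8-C6 at 2.10 Å (bond order 0.40). The path goes on beyond the point at 62% of that stretch: the energy there is still 44.1 kcal/mol above the minimum at the product end of the path. The calculation finds for the step a -21.1 kcal/mol reaction energy between the minima at the two ends of the path, in electronic energy at B3LYP-D3(BJ)/def2-SVP in the gas phase.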